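What can be read off the drawn structures before any number is asked for? Partner A is `[CH:9]#[N+:8][NH-:7]`, which bears N7, N8 and C9, and partner B is `[CH2:2]=[C:6](C)N(C)C(C)=O`, which bears C2 and C6. In `[CH:9]#[N+:8][NH-:7].CC(=O)N(C)[C:6](C)=[CH2:2]>>CC(=O)N(C)[C@:6]1(C)[CH:9]=[N:8][NH:7][CH2:2]1` the atoms N7, N8 and C9 stand in a row, with a formal negative charge on N7 and a formal positive charge on N8. C9 carries one hydrogen. On the other molecule C2 is a bare methylene end, while C6 carries a methyl group and the nitrogen of an N-methyl acetamide group. C9-C6 forms and N7-C2 forms, so a ring closes and C6 ends up with four non-hydrogen neighbours.

Which of the two new bonds would one expect to be further along? The forecaster reasoned that the nitrogen on C6 pushes density onto C2, and it reasoned that C9 should be the electron-seeking end of its molecule. It thought that the natural pairing would join those two atoms, which this path should then lack. The forecaster argued that C9-C6 should lag and be the longer contact, since C6 already carries two groups. It expected N7-C2, at the open methylene, to be the more advanced. The forecaster concluded that the barrier should lie above that of an addition to a simple alkene, yet it expected a reactive partner to keep the climb from going high.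

What has to be known first is the geometry of the saddle point. The optimised structure has C9-C6 at 2.33 Å and N7-C2 at 2.30 Å at the transition state. On the carbon-carbon contact, the forecast of 2.40 Å for C9-C6 was 0.07 Å too long, which counts as a hit. The forecast of 2.20 Å for N7-C2 was 0.10 Å too short, which counts as a hit.

Lengths of unlike bonds are hard to set side by side, and a second yardstick is needed: by bond order is meant the Wiberg bond order in the IAO basis, by charge the IAO charge, at B3LYP-D3(BJ)/def2-SVP. By that yardstick the bond order of C9-C6 at the transition state, 0.27, and that of N7-C2, 0.28, are about the same. The two forming bonds have made 28% of their change in bond order on average at the transition state, and the transition state is early. As to which bond is further along, the blind forecast that N7-C2 would be further along than C9-C6 at the transition state does not hold: at the transition state, N7-C2 and C9-C6 are about equally far along.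

Does either molecule hand electrons to the other? In the calculation partner A has given up 0.03 e of charge at the transition state.

How high is the climb? A convention comes before any energy: what follows is electronic energy at B3LYP-D3(BJ)/def2-TZVP on geometries from B3LYP-D3(BJ)/def2-SVP in the gas phase wherever nothing else is named, with each barrier counted from the separated molecules. The calculation gives a 12.3 kcal/mol barrier in electronic energy above the separated molecules at B3LYP-D3(BJ)/def2-TZVP//B3LYP-D3(BJ)/def2-SVP in the gas phase. Against that figure, the blind forecast of 13.0 kcal/mol for the barrier in electronic energy above the separated molecules at B3LYP-D3(BJ)/def2-TZVP//B3LYP-D3(BJ)/def2-SVP in the gas phase was 0.7 kcal/mol too high, which counts as a hit.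

What does it cost to bend each molecule into shape? At the geometry level, the 13.6 kcal/mol of electronic energy to distort partner A, the 8.0 kcal/mol of electronic energy to distort partner B and the electronic interaction energy of -12.1 kcal/mol between them add up to the barrier of 9.5 kcal/mol in electronic energy above the separated molecules at B3LYP-D3(BJ)/def2-SVP in the gas phase.

Where does the step end? The ring lies at a reaction energy of -50.5 kcal/mol in electronic energy between the separate, relaxed molecules of the two sides at B3LYP-D3(BJ)/def2-TZVP//B3LYP-D3(BJ)/def2-SVP in the gas phase. B3LYP-D3(BJ)/def2-TZVP puts this step's reaction energy too high: on the same geometries ωB97M-V/def2-TZVP gives -62.8 kcal/mol.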